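I begin with what is drawn, `[CH2:6]=[C:4](OC)[O:2][CH2:3][C:7](=[CH2:9])C(F)F` and `[CH2:6]=[C:4](OC)[O:2][CH2:3][C:7](=[CH2:9])C(=O)N(C)C`. Both have one skeleton. C4 carries a methoxy group, the methylene end C6 and the oxygen O2. O2 is bonded to C3, C3 to C7, and C7 to the methylene end C9. The step is `CO[C:4](=[CH2:6])[O:2][CH2:3][C:7](C(F)F)=[CH2:9]>>CO[C:4]([CH2:6][CH2:9][C:7](C(F)F)=[CH2:3])=[O:2]`, and the same step runs in the other member.

I list the changes. C6-C9 forms and O2-C3 breaks. C4-O2 rises to a double bond and C6-C4 drops to a single bond. C3-C7 rises to a double bond and C7-C9 drops to a single bond. The reacting atoms form a ring of six at the transition state, a boat in both members.

Now the one change. It sits on C7: a difluoromethyl group in one member, a dimethylcarbamoyl group in the other. C7 gains no new neighbour and loses none. It stands next to C3 and C9, and those two do change partners.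

The forecaster reasoned that delocalization of an allyl kind would develop around C7 at the transition state. It argued that a conjugating group should help the transition state more than the reactant. The forecaster expected the amide carbonyl to share in that array. It expected the difluoromethyl group to offer no such delocalization. The forecaster concluded that the dimethylcarbamoyl member would have the lower barrier, and it put a figure on the gap.

Energies are given in electronic energy at ωB97M-V/def2-TZVP//B3LYP-D3(BJ)/def2-SVP in the gas phase, unless something else is named, and a barrier is counted from the reactant at its lowest located minimum. On the direction, the blind forecast that the dimethylcarbamoyl member would have the lower barrier holds: the barrier in electronic energy above the reactant at its lowest located minimum at ωB97M-V/def2-TZVP//B3LYP-D3(BJ)/def2-SVP in the gas phase for the dimethylcarbamoyl member, 24.3 kcal/mol, is lower than that for the difluoromethyl member, 26.6 kcal/mol. The blind forecast of 2.0 kcal/mol for the gap by which the dimethylcarbamoyl member would lie below the other, both barriers taken in electronic energy above the reactant at its lowest located minimum at ωB97M-V/def2-TZVP//B3LYP-D3(BJ)/def2-SVP in the gas phase, came out 0.3 kcal/mol too small, which counts as a hit. In the calculation, the barrier in electronic energy above the reactant at its lowest located minimum at ωB97M-V/def2-TZVP//B3LYP-D3(BJ)/def2-SVP in the gas phase of the difluoromethyl member lies 2.3 kcal/mol above that of the dimethylcarbamoyl member.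

I turn to the two transition states. By bond order is meant the Wiberg bond order in the IAO basis, by charge the IAO charge, at B3LYP-D3(BJ)/def2-SVP. I take the bonds one at a time. C9 is a neighbour of the changed carbon, and it is gaining a partner. My question is the distance across C6-C9. The optimised structures have C6-C9 at the transition state of the dimethylcarbamoyl member, 2.25 Å, is shorter than that bond at the transition state of the difluoromethyl member, 2.49 Å. C3 is the other neighbour of C7, and my next bond is O2-C3. Here O2-C3 at the transition state of the dimethylcarbamoyl member, 1.69 Å, is shorter than that bond at the transition state of the difluoromethyl member, 1.83 Å.

How far has each member come? The transition state is early in both members. O2-C3 is further along than C6-C9 at the transition state of the difluoromethyl member. At the transition state of the dimethylcarbamoyl member, C6-C9 and O2-C3 are about equally far along.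

I check the charges on the breaking bond. The charge on O2 at the transition state of the difluoromethyl member, -0.43 e, is more negative than that at the transition state of the dimethylcarbamoyl member, -0.40 e. At its other end, the charge on C3 at the transition state of the difluoromethyl member, -0.10 e, is more negative than that at the transition state of the dimethylcarbamoyl member, -0.07 e. At the forming bond, the two members are about the same in the charge on C6 and the charge on C9, all at the transition state.

I want the end of the step too. The reaction energy in electronic energy between the separate, relaxed molecules of the two sides at ωB97M-V/def2-TZVP//B3LYP-D3(BJ)/def2-SVP in the gas phase for the difluoromethyl member, -37.2 kcal/mol, is higher than that for the dimethylcarbamoyl member, -39.1 kcal/mol.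

One pair of barriers remains for me to read. The barrier in electronic energy above the reactant at its lowest located minimum at B3LYP-D3(BJ)/def2-SVP in the gas phase for the difluoromethyl member, 21.2 kcal/mol, is higher than that for the dimethylcarbamoyl member, 18.5 kcal/mol.

Does the C6-C9 distance go along with the barrier here?

In this pair the lower barrier in electronic energy above the reactant at its lowest located minimum at ωB97M-V/def2-TZVP//B3LYP-D3(BJ)/def2-SVP in the gas phase goes with the shorter C6-C9 distance at the transition state.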